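The forecaster could see the structures and the bonds that change, and it could see no barrier, no length and no charge. The reaction as drawn is `Clc1ccc([NH2+:8][BH3-:4])cc1.[CH2:2]=[O:3]>>Clc1ccc([NH:8][BH2:4])cc1.[CH3:2][OH:3]`.

As drawn, from left to right, this step is a transfer of two hydrogens from an amine borane to a carbonyl group.

Partner A is `[BH3-:4][NH2+:8]c1ccc(Cl)cc1`, which bears H8, B4, H4 and N8, and partner B is `[CH2:2]=[O:3]`, which bears C2 and O3.

In partner A, N8 carries H8 and the chlorine-bearing aryl ring and is joined to B4, and B4 carries H4. In partner B, C2 is doubly bonded to O3. As drawn, H8 must leave N8 for O3, and H4 must leave B4 for C2, so two bonds form and two break. C2-O3 drops to a single bond, and B4 and N8 stay joined in the drawn product.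

The forecaster reasoned that the aryl group on N8 would make the hydrogens on B4 less hydridic. It reasoned that the same group would make H8 easier to hand over. The forecaster concluded that these two effects would leave the barrier close to that of the unsubstituted case. The forecaster assumed that gathering two molecules into one ordered cyclic arrangement would carry an entropic cost. It judged that this cost would stand on top of the electronic barrier. The forecaster expected a strongly exothermic step to have an early transition state. The boron-hydrogen bond should stretch only moderately at that point. The forecaster reasoned that the proton would trail the hydride, so the nitrogen-hydrogen bond should lengthen very slightly.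

The energies come first. Here the level is ωB97M-V/def2-TZVP//B3LYP-D3(BJ)/def2-SVP in the gas phase, energies are told in free energy (low modes after Grimme, 1 atm) and a barrier is measured from the separated molecules, save where something else is named. The calculation assigns the step a reaction energy that comes to -29.4 kcal/mol between the separate, relaxed molecules of the two sides, in free energy (low modes after Grimme, 1 atm) at ωB97M-V/def2-TZVP//B3LYP-D3(BJ)/def2-SVP in the gas phase. The climb to the saddle point depends on the functional and basis: level after level on the same structures (the saddle point and the minima on both sides, from B3LYP-D3(BJ)/def2-SVP), the barrier in free energy (low modes after Grimme, 1 atm) above the separated molecules in the gas phase reads 6.1 kcal/mol at B3LYP-D3(BJ)/def2-SVP, 11.3 kcal/mol at M06-2X/6-311+G(d,p), 3.4 kcal/mol at PBE0-D3(BJ)/def2-SVP, 8.8 kcal/mol at ωB97X-D/def2-SVP and 13.6 kcal/mol at ωB97M-V/def2-TZVP. The blind forecast of 22.0 kcal/mol for the barrier in free energy (low modes after Grimme, 1 atm) above the separated molecules at ωB97M-V/def2-TZVP//B3LYP-D3(BJ)/def2-SVP in the gas phase was 8.4 kcal/mol too high.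

Next comes the structure at the top of that climb. The saddle point carries a single imaginary frequency of 603i cm-1, and the path has a single stage. On the nitrogen side, the optimised geometry has H8-N8 measuring 1.03 Å at the reactant end of the path and H8-N8 measuring 1.12 Å at the transition state. The forecast of 1.15 Å for H8-N8 was 0.03 Å too long, which counts as a hit.

The boron side is the second bond in question, with B4-H4 measuring 1.22 Å at the reactant end of the path and B4-H4 measuring 1.36 Å at the transition state. The forecast of 1.40 Å for B4-H4 was 0.04 Å too long, which counts as a hit.

The two bonds that form stand at H8-O3 measuring 1.41 Å and H4-C2 measuring 1.42 Å. The path ends with H8-O3 measuring 0.97 Å at the product end of the path and H4-C2 measuring 1.10 Å.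

Reaching this geometry has a price for each molecule, and here the electronic distortion energy of partner A at B3LYP-D3(BJ)/def2-SVP in the gas phase, 16.8 kcal/mol, is larger than that of partner B, 11.0 kcal/mol. Set against that price is an electronic interaction energy of -33.8 kcal/mol between the two distorted partners at the transition state at B3LYP-D3(BJ)/def2-SVP in the gas phase.

What remains is how far the bonds have travelled at the saddle point, a question for bond orders and charges, and the charges are IAO charges and the bond orders are of Wiberg's kind, in the IAO basis, at B3LYP-D3(BJ)/def2-SVP. The atom B4 carries -0.35 e on B4 at the reactant end of the path and -0.17 e on B4 at the transition state. The atom O3 carries -0.36 e on O3 at the reactant end of the path and -0.53 e on O3 at the transition state. For the two bonds that break, the saddle point has H8-N8 with a bond order of 0.63 and B4-H4 with a bond order of 0.54. For the two that form, it has H8-O3 with a bond order of 0.26 and H4-C2 with a bond order of 0.40.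

Measured against the full change from one end of the path to the other, H8-N8 has made 24% of its change in bond order, and B4-H4 has made 45% of its change in bond order. On the forming side, H8-O3 has made 25% of its change in bond order, and H4-C2 has made 42% of its change in bond order. The four forming and breaking bonds have made 34% of their change in bond order on average. The blind forecast that the transition state would be early holds: the transition state is early.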